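The question is which bonds change in `COC(OC)[C:7]1=[CH:3][N:6](C)[C:5](=[O:1])[C:2]1=O>>COC(OC)[C:7](/[CH:3]=[N:6]/C)=[C:2]=O.[C-:5]#[O+:1]` and how high the barrier of that step stands. The step drawn here, read from left to right, is a loss of carbon monoxide from a pyrrole-2,3-dione to an imidoylketene. On N6 of the five-membered ring stands a methyl group, and N6 is bonded to C3, which carries one hydrogen, and to C5, a carbonyl carbon with O1 as its oxygen. C5 is also bonded to C2, another carbonyl carbon, and C2 is bonded to C7, which carries the dimethoxymethyl group and is joined to C3 by the ring's carbon-carbon double bond. Two bonds break: N6-C5 and C5-C2. C5 leaves the ring with O1 as carbon monoxide, and C5-O1 rises to a triple bond. The ring opens to a chain in which N6-C3 rises to a double bond. C7-C3 drops to a single bond. C2-C7 rises to a double bond, and C7, C2 and the oxygen on C2 make up the ketene unit. The level is B3LYP-D3(BJ)/def2-SVP throughout, and the kind of energy is electronic; no structure was relaxed in a solvent model: each such model acts on the gas-phase geometries as they are; as its zero a barrier has the reactant at its lowest located minimum. For this step the calculation gives a barrier of 44.7 kcal/mol in the gas phase and of 50.5 kcal/mol in a conductor-like polarizable continuum model of acetonitrile: a change of +5.8 kcal/mol. Taking the 245 counted steps of the class together, the median shift of the barrier is +5.1 kcal/mol; eight of ten lie between +4.0 kcal/mol and +6.0 kcal/mol; this step is one of the counted; it lies within that span. For a further step that belongs to this class, to get the barrier in the conductor-like model of acetonitrile, add 5.1 kcal/mol to the one in the gas phase, plus or minus 1.1 kcal/mol (so far does the span reach from its median); no error of a continuum model is in that margin, only the spread of the shift. On the present step 44.7 kcal/mol plus 5.1 kcal/mol comes out at 49.8 kcal/mol; the calculation in the conductor-like model of acetonitrile gives 50.5 kcal/mol, a distance of 0.7 kcal/mol, inside the margin; had nothing been added, 5.8 kcal/mol would lie between the two.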